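Two bonds have to be made, and the drawing names them: `N(=C1CCN(C)CC1)OCCC[C:9]#[CH:8].c1(ccc(cc1)[N:3]=[N+:5]=[N-:1])OC>>C1CN(CCC1=NOCCC[c:9]1[n:1][n:5][n:3]([cH:8]1)-c1ccc(cc1)OC)C`. C8-N3 forms and C9-N1 forms. Nothing is cut: C8-C9, N3-N5 and N5-N1 link the same atoms on both sides of the drawing.

The reaction is a cycloaddition of an azide to a terminal alkyne that gives the 1,4-triazole.

Which groups sit on the reacting atoms? In the substrate, C8 is the terminal carbon of the triple bond and bears its hydrogen. C9 bears a chain of three methylene groups. Beyond the chain, an oxygen and a nitrogen link it to a six-membered ring, which carries a methyl group on its own nitrogen. In the anisyl azide, N3 bears the benzene ring with the methoxy group para to it, N5 is the central nitrogen and N1 the terminal one. The product holds a new five-membered ring of three nitrogens and two carbons. In that ring C8 has its hydrogen, C9 has the chain and N3 has the anisyl ring.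

The drawn structures leave open how the two new bonds compare at the saddle point, and what the three linking bonds look like there. The source of both geometries and energies is the neural network potential OrbMol v2. The potential mimics ωB97M-V with def2-TZVPD. Geometries and energies both carry a correction from a small network taught on related steps at the potential's target DFT level.

How long are the two new bonds at the transition state? The saddle point shows lengths of 2.14 Å for C8-N3 and 2.13 Å for C9-N1. The product has a C8-N3 distance of 1.35 Å at the path's product end and C9-N1 at 1.36 Å at the product end of the path.

How much bond is there between those atoms at the saddle point? GFN2-xTB provided charges and Wiberg bond orders. The transition state has C8-N3 with a bond order of 0.25 in the transition structure and C9-N1 with a bond order of 0.28.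

What of the three bonds that link the same atoms on both sides? The calculation places C8-C9 with a bond order of 2.57, N3-N5 with a bond order of 1.42 and N5-N1 with a bond order of 2.08.

Which partner gives up charge, the substrate or the anisyl azide? Here the substrate has given up electron density at the saddle point and the anisyl azide has taken up electron density at the saddle point.

How high is the barrier to this transition state? For the energies, barriers are counted from the separate molecules, in gas-phase electronic energy. The step comes out with a 19.7 kcal/mol barrier. A single initial conformer underlies the barrier.

And how do the two sides of the drawing compare in energy? The calculation assigns the step a -71.6 kcal/mol reaction energy, between the separated, relaxed molecules of both sides.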